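Bonds to track in `CC(C)(C)[C:9]1=[CH:4][CH2:2][O:6][S@@:7](=O)[CH2:5]1>>CC(C)(C)[C:9]([CH:4]=[CH2:2])=[CH2:5].O=[S:7]=[O:6]`: C5-S7 and C2-O6 have to break, and every other change is a change of order between atoms already joined. As drawn, from left to right, this step is a retro-hetero-Diels-Alder loss of sulfur dioxide from a sultine to a diene.

Start with the reactant, a six-membered ring running C9, C4, C2, O6, S7, C5 and back to C9. C9 and C4 share the one carbon-carbon double bond of the ring. C9 carries the tert-butyl group, and its carbons take part in none of the bond changes. C4 carries one hydrogen and nothing else beyond its ring neighbours. C2 is a methylene between C4 and O6, and C5 is a methylene between S7 and C9. S7 lies between C5 and O6 and bears a second oxygen outside the ring, joined by a double bond. It is drawn as a stereocentre.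

Now the changes, bond by bond. C5-S7 breaks, which takes the sulfur off C5. C2-O6 breaks, which takes O6 off C2. C5-C9 rises to a double bond, and C4-C2 rises to a double bond. C9-C4 drops to a single bond. O6-S7 rises to a double bond.

New on the right are two separate molecules: an open chain with C5 and C2 as its methylene ends and the tert-butyl group still on C9, and sulfur dioxide, in which S7 bears O6 and the former outside oxygen, each by a double bond. S7 is no stereocentre there.

Counted from the reactant at its lowest located minimum: electronic energies, gas phase, geometries from B3LYP-D3(BJ)/def2-SVP throughout. The transition state computed for this step is the exo one; the endo one lies lower in energy. From B3LYP-D3(BJ)/def2-SVP to B3LYP-D3(BJ)/def2-TZVP this step's barrier goes from 21.7 kcal/mol to 16.5 kcal/mol: by -5.2 kcal/mol. That move has a median of -4.6 kcal/mol in its class (78 steps computed alike) and runs from -5.3 kcal/mol to -3.2 kcal/mol in eight of ten: this step lies inside that span. The barrier at B3LYP-D3(BJ)/def2-SVP with the class's median added came within 1.4 kcal/mol of the barrier at B3LYP-D3(BJ)/def2-TZVP in eight of ten or more of these steps: allow for as much on a next step of the class. For this step too the sum came within the allowance: 17.1 kcal/mol, 0.6 kcal/mol from its barrier at B3LYP-D3(BJ)/def2-TZVP.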